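Question: in the step `CC(C)(c1c(F)c(F)c(F)c(F)c1F)[S@@H+:8][SiH2-:5]>>CC(C)(c1c(F)c(F)c(F)c(F)c1F)[S:8][SiH3:5]`, which bonds are new on the product side, which are gone, and what does the calculation give for the two sides?

Answer: sulfur S8 is bonded to a tertiary carbon that bears two methyl groups and a pentafluorophenyl ring, a six-membered ring with fluorine on each of its five free positions. Silicon Si5 bears two hydrogens of its own and is bonded to S8.

The step drawn here, read from left to right, is a shift of a hydrogen from sulfur to silicon in the Lewis adduct of a silylene with a single thiol molecule, the second half of the insertion into the S-H bond, computed in the gas phase.

The reactant `CC(C)([SH+:8][SiH2-:5])c1c(F)c(F)c(F)c(F)c1F` is a single molecule that carries two formal charges of opposite sign: the positive one stands on S8, and the negative one stands on Si5. H8 is bonded to S8 on this side, and S8 has three bonds as drawn, while Si5 has three. The product `CC(C)([S:8][SiH3:5])c1c(F)c(F)c(F)c(F)c1F` is a single neutral molecule. On this side the new bond is Si5-H8, and Si5 has four bonds as drawn, three of them to hydrogen. The bond that is gone is S8-H8, and S8 has two bonds as drawn, with no hydrogen left on it. One bond forms and one bond breaks, and H8 is the atom that stands in both of them. Both formal charges of the reactant are gone on the product side.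

The class is one in which one molecule becomes another; a single level serves throughout, B3LYP-D3(BJ)/def2-SVP in the gas phase, for geometries and harmonic frequencies too; a reaction energy here is the product side's energy less the reactant side's, taken between the reactant and the product, each at its lowest located minimum.

This step has an electronic reaction energy of -41.3 kcal/mol; with zero-point energy it stands at -40.6 kcal/mol: a correction of +0.7 kcal/mol.

The correction is a change in zero-point energy, the energy that every vibration keeps even at absolute zero: no molecule is gained or lost here, so the correction reflects stiffer or softer vibrations, not more or fewer of them.

Leaving the class aside and counting all 17,607 computed steps in which one molecule becomes another, none larger than 26 non-hydrogen atoms, the median of the corrections is 0.0 kcal/mol and four in five fall between -0.9 kcal/mol and +1.9 kcal/mol; a step of an unknown class can go by the rule by the count of molecules: its electronic reaction energy alone, with a margin of 1.9 kcal/mol.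

Counting this class alone, 141 steps give a median correction of +0.8 kcal/mol, four in five between +0.7 kcal/mol and +1.0 kcal/mol; the step told here stands at the lower end of that range.

Knowing the class sharpens the estimate: add 0.8 kcal/mol to the electronic reaction energy of a further step to reach the one with zero-point energy, margin 0.2 kcal/mol, that range's farthest reach from its median, which covers at least four in five of the counted steps; neither margin says how accurate a reaction energy is at this level: each measures the spread of the correction.

This step by the count of molecules: -41.3 kcal/mol unchanged, against -40.6 kcal/mol from the calculation, a gap of 0.7 kcal/mol, inside the count's margin of 1.9 kcal/mol.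

The class's rule yields -41.3 kcal/mol plus 0.8 kcal/mol, that is -40.5 kcal/mol, and leaves 0.1 kcal/mol to the computed -40.6 kcal/mol: inside the class's margin of 0.2 kcal/mol; here the class's rule comes nearer.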